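The bonds that have to be made in `N#C/[CH:6]=[CH:8]/[CH:3]=[CH2:4].c1ccc([C:2](c2ccccc2)=[S:5])cc1>>N#C[C@@H:6]1[CH:8]=[CH:3][CH2:4][S:5][C:2]1(c1ccccc1)c1ccccc1` are C6-C2 and C4-S5; what has to be broken is the double-bond link in three places, as C2-S5, C6-C8 and C3-C4 each drop to a single bond. As drawn, from left to right, this step is a hetero-Diels-Alder reaction of a diene with a thiocarbonyl compound. The diene `[CH2:4]=[CH:3]/[CH:8]=[CH:6]/C#N` is an open chain of four carbons, C6, C8, C3 and C4, with its two double bonds at C6-C8 and C3-C4 and a single bond drawn at C8-C3. One terminus, C4, is a methylene end carrying two hydrogens. The other terminus, C6, carries one hydrogen and the cyano group, and the double bond at C6 is drawn with E geometry. C8 and C3 each carry one hydrogen. The partner `[S:5]=[C:2](c1ccccc1)c1ccccc1` is thiobenzophenone: C2 carries two phenyl groups and a double bond to S5, and S5 is terminal. The drawn pairing puts C2 on the cyano-bearing end C6 and S5 on the methylene end C4. In the product `N#C[C@@H:6]1[CH:8]=[CH:3][CH2:4][S:5][C:2]1(c1ccccc1)c1ccccc1`, C8-C3 rises to a double bond inside a new six-membered ring of five carbons and one sulfur. C2 is now a quaternary carbon bearing both phenyl groups, S5 and C6; C6 is a stereocentre bearing hydrogen, the cyano group, C8 and C2; C4 is a ring methylene bonded to C3 and S5. Both barriers are electronic energies in the gas phase, counted from the separated molecules, on geometries from B3LYP-D3(BJ)/def2-SVP. The barrier of this step: 4.1 kcal/mol at B3LYP-D3(BJ)/def2-SVP; 7.5 kcal/mol at B3LYP-D3(BJ)/def2-TZVP; the move, +3.4 kcal/mol. In its class 148 steps are computed alike, median move +3.6 kcal/mol; eight of ten moves range from +2.6 kcal/mol to +4.5 kcal/mol: this step lies inside that span. What carries over to a next step computed alike is the barrier at B3LYP-D3(BJ)/def2-SVP plus the class's median, with an allowance of 1.0 kcal/mol, as an estimate of the barrier at B3LYP-D3(BJ)/def2-TZVP: in eight of ten cases or more a counted step stayed within the allowance. This step's own barriers, 4.1 kcal/mol at B3LYP-D3(BJ)/def2-SVP and 7.5 kcal/mol at B3LYP-D3(BJ)/def2-TZVP, differ by 3.4 kcal/mol; once the median is added the distance is 0.2 kcal/mol (the sum: 7.7 kcal/mol): within the allowance. This step is one of the 148 steps counted.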